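Which bonds have to be made and broken in `C[n:1]1[n:2][n:8][c:9](-c2ccc(C3CC3)cc2)[n:4]1>>C[N-:1][N+:4]#[C:9]c1ccc(C2CC2)cc1.[N:2]#[N:8]`? C9-N8 and N1-N2 break, and no bond forms between atoms that were apart. The drawing has a five-membered ring with a methyl group on N1 and, on C9, a benzene ring that bears a cyclopropyl group. On the product side, N2 and N8 leave as dinitrogen, and a chain remains that runs from N1, with its negative formal charge, through N4, with its positive one, to C9. The drawing gives N2-N8 and C9-N4 as triple bonds.

The step drawn here, read from left to right, is a loss of dinitrogen from a 2,5-disubstituted tetrazole to a nitrile imine.

A sceptic then asks what kind of number a barrier for this step is. Where were the structures found? The saddle point and the minima on both sides were optimised at B3LYP-D3(BJ)/def2-SVP, and every other level here is a single point on those geometries. Three things remain open. How far does the barrier differ from level to level? In which direction does each change of level take it? What becomes of the reaction energy? The convention has to be fixed before any energy enters. The level is B3LYP-D3(BJ)/def2-SVP in the gas phase and the energies are given in electronic energy, unless something else is named; a barrier is counted from the reactant at its lowest located minimum.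

The shifts come one level at a time. Does a level that keeps the basis set of the geometry's own level shift the number at all? In electronic energy in the gas phase, the change from B3LYP-D3(BJ)/def2-SVP to B3LYP/def2-SVP//B3LYP-D3(BJ)/def2-SVP moves the barrier, counted from the reactant at its lowest located minimum, by 0.2 kcal/mol, which counts as about the same. What does a change of basis set alone do? In electronic energy in the gas phase, the change from B3LYP-D3(BJ)/def2-SVP to B3LYP-D3(BJ)/def2-TZVP//B3LYP-D3(BJ)/def2-SVP lowers the barrier, counted from the reactant at its lowest located minimum, by 3.7 kcal/mol. The next test is a different functional on the original basis set. In electronic energy in the gas phase, the change from B3LYP-D3(BJ)/def2-SVP to ωB97X-D/def2-SVP//B3LYP-D3(BJ)/def2-SVP raises the barrier, counted from the reactant at its lowest located minimum, by 11.4 kcal/mol. And that different functional on the basis set just tried? In electronic energy in the gas phase, the change from B3LYP-D3(BJ)/def2-SVP to ωB97X-D/def2-TZVP//B3LYP-D3(BJ)/def2-SVP raises the barrier, counted from the reactant at its lowest located minimum, by 7.9 kcal/mol.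

A shift is a difference, and the reader still has to see the barriers themselves, level by level. With the saddle point and the minima on both sides kept as optimised at B3LYP-D3(BJ)/def2-SVP, the barrier in electronic energy above the reactant at its lowest located minimum in the gas phase comes to 44.0 kcal/mol at B3LYP-D3(BJ)/def2-SVP, 44.1 kcal/mol at B3LYP/def2-SVP, 40.2 kcal/mol at B3LYP-D3(BJ)/def2-TZVP, 55.4 kcal/mol at ωB97X-D/def2-SVP and 51.8 kcal/mol at ωB97X-D/def2-TZVP.

Now the two ends of the path, in the same order of levels. The count for `Cn1nnc(-c2ccc(C3CC3)cc2)n1` going to `C[N-][N+]#Cc1ccc(C2CC2)cc1` and `N#N` opens with a reaction energy in electronic energy between the separate, relaxed molecules of the two sides at B3LYP-D3(BJ)/def2-SVP in the gas phase that comes to 27.9 kcal/mol. Next stands a reaction energy in electronic energy between the separate, relaxed molecules of the two sides at B3LYP/def2-SVP//B3LYP-D3(BJ)/def2-SVP in the gas phase that comes to 24.1 kcal/mol. Then comes a reaction energy in electronic energy between the separate, relaxed molecules of the two sides at B3LYP-D3(BJ)/def2-TZVP//B3LYP-D3(BJ)/def2-SVP in the gas phase that comes to 20.3 kcal/mol. The fourth entry is a reaction energy in electronic energy between the separate, relaxed molecules of the two sides at ωB97X-D/def2-SVP//B3LYP-D3(BJ)/def2-SVP in the gas phase that comes to 35.4 kcal/mol. The count closes with a reaction energy in electronic energy between the separate, relaxed molecules of the two sides at ωB97X-D/def2-TZVP//B3LYP-D3(BJ)/def2-SVP in the gas phase that comes to 27.9 kcal/mol.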